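`CO[C:10]1=[CH:3][C@H:5]2[CH:4]=[C:8](C(F)(F)F)[C@@H:2]1[C:11](=O)[O:6]2>>O=[C:11]=[O:6].CO[c:10]1[cH:2][c:8](C(F)(F)F)[cH:4][cH:5][cH:3]1`

`CO[C:10]1=[CH:3][C@@H:5]2[CH:4]=[C:8](c3ccccc3)[C@H:2]1[C:11](=O)[O:6]2>>O=[C:11]=[O:6].CO[c:10]1[cH:2][c:8](-c2ccccc2)[cH:4][cH:5][cH:3]1`

The two reactions shown share their class: either one, taken from left to right as drawn, is a retro-Diels-Alder loss of carbon dioxide from the bicyclic adduct of a 2-pyrone and an alkyne.

One group separates the two reactions: on C8 the trifluoromethyl member carries a trifluoromethyl group, the phenyl member a phenyl group. On the left-hand side of each reaction stands one bicyclic molecule. Its bridgehead atoms are C2 and C5, and three bridges of two atoms join them: C10 and C3, with a double bond between them and a methoxy group on C10; C8 and C4, also with a double bond between them; and C11 and O6, where C11 also carries a carbonyl oxygen. On the right-hand side stand two molecules: carbon dioxide, which holds C11 and O6, and a benzene ring made of C2, C8, C4, C5, C3 and C10, with the methoxy group on C10 and the changed group on C8. In both members C2-C11 and C5-O6 break, and no bond appears between atoms that were unbonded on the left-hand side. O6-C11 rises to a double bond. C2-C8, C2-C10, C4-C5 and C5-C3, single bonds on the left-hand side, gain double-bond character as bonds of the benzene ring, and C8-C4 and C10-C3, double bonds on the left-hand side, become bonds of that ring. On both sides the changed group sits on C8, an atom bonded to C2, whose bond to C11 breaks, and separated by C4 from C5, whose bond to O6 breaks.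

The same structures, those optimised at B3LYP-D3(BJ)/def2-SVP, are used at both levels; two reaction energies within 1.0 kcal/mol of each other are too close to call; otherwise the more negative one is named as the lower; for both members the reaction energy is taken between the separate, relaxed molecules of the two sides, right-hand side less left-hand side; what is compared throughout is the electronic reaction energy in the gas phase.

The reaction energies at B3LYP-D3(BJ)/def2-SVP are -46.3 kcal/mol (the trifluoromethyl member) and -44.0 kcal/mol (the phenyl member); the two differ by 2.3 kcal/mol, with the trifluoromethyl member the lower.

The trifluoromethyl member has a reaction energy of -51.9 kcal/mol at B3LYP-D3(BJ)/def2-TZVP, the phenyl member one of -49.3 kcal/mol; the trifluoromethyl member's reaction energy is the lower of the two, by 2.6 kcal/mol.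

The difference, the phenyl member's reaction energy less the trifluoromethyl member's, is itself a reaction energy: that of a formal exchange, the phenyl member's reaction run forwards and the trifluoromethyl member's run backwards.

From B3LYP-D3(BJ)/def2-SVP to B3LYP-D3(BJ)/def2-TZVP, -5.6 kcal/mol is the shift of the trifluoromethyl member's reaction energy and -5.3 kcal/mol that of the phenyl member's; the difference was +2.3 kcal/mol and becomes +2.6 kcal/mol: a change of 0.3 kcal/mol.

In this class, where 326 pairs of 245 reactions are counted, 0.3 kcal/mol is the median size of a difference's change, 5.4 kcal/mol that of a reaction energy's shift; in eight pairs out of ten the change is 0.5 kcal/mol or less; 247 pairs can be ranked at B3LYP-D3(BJ)/def2-SVP, and at B3LYP-D3(BJ)/def2-TZVP the ranking is unchanged in 228, reversed in none and lost, as too close, in 19; this pair was itself counted.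

For a pair of the class that was not counted, the difference at B3LYP-D3(BJ)/def2-SVP serves as the estimate at B3LYP-D3(BJ)/def2-TZVP, to within 0.5 kcal/mol eight times out of ten; in 228 of the 247 ranked pairs the lower member stays the same; for a single reaction energy the median shift is 5.4 kcal/mol, two times the difference's 0.3 kcal/mol or more; what is measured is the change of level, not the error of either level.

This pair's own difference changes by 0.3 kcal/mol between the two settings, within the rule's 0.5 kcal/mol; and the trifluoromethyl member keeps the lower reaction energy from B3LYP-D3(BJ)/def2-SVP to B3LYP-D3(BJ)/def2-TZVP.

How often such an estimate holds was counted on some computed cases of the class; for further cases it may hold less often.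

With the geometries unchanged, a better level, ωB97M-V/def2-TZVP, gives reaction energies of -42.7 kcal/mol for the trifluoromethyl member and -40.7 kcal/mol for the phenyl member.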